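`CO/[C:4](=[C:9](\C)[CH-:7][N+:6]#[C:8]C)[CH3:1]`

H1-C1 has to break and H1-C8 has to form, and the drawing says where: `CO/[C:4](=[C:9](\C)[CH-:7][N+:6]#[C:8]C)[CH3:1]>>CO[C:4](/[C:9](C)=[CH:7]\[N:6]=[CH:8]\C)=[CH2:1]`. The step drawn here, read from left to right, is a [1,6] shift of hydrogen from a methyl group, cis to the dipole on the far carbon of the vinyl group, to the nitrile carbon of a C-vinyl nitrile ylide, giving a 2-azatriene. Take nothing on trust, and begin with the atoms. C1 is a methyl carbon on C4, and H1 is one of its three hydrogens. C4 also carries the methoxy group and stands in a double bond to C9. C9 carries a methyl group of its own and is joined to C7. C7 holds one hydrogen and the formal negative charge. N6, next to it, holds the formal positive charge and a triple bond to C8, and C8 carries a methyl group and no hydrogen at all. Count the chain from C1 through C4, C9, C7 and N6 to C8: six atoms.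

Now the other side of the arrow. C1 is a methylene end there, with two hydrogens left. C8 bears the former H1 beside its methyl group. The formal charges on C7 and N6 are gone, and the triple bond at N6 has become a double bond. The skeleton has to answer for that: C1-C4 rises to a double bond, C9-C7 rises to a double bond, and C4-C9 drops to a single bond.

The way between the two ends needs the calculation. The setting, unless another is named: electronic energy, B3LYP-D3(BJ)/def2-SVP, the gas phase, with a barrier measured from the minimum at the reactant end of the path. The bond orders are of Wiberg's kind, in the IAO basis. Along the path the bonds change in one stage.

How do H1, C1 and C8 stand to one another on the path? 2% of the way along the stretch of the path in which the bonds change, the electronic energy at B3LYP-D3(BJ)/def2-SVP in the gas phase lies 3.4 kcal/mol above the minimum at the reactant end of the path; H1-C8 measures 2.18 Å (bond order 0.05), H1-C1 measures 1.11 Å (0.89).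

Where does the transition state lie? The transition state is reached at 65% of the stretch of the path in which the bonds change.

And how high does that climb go, on one level of theory and on a second? Computed, the climb comes out as a barrier of 9.0 kcal/mol at B3LYP-D3(BJ)/def2-SVP in the gas phase, in electronic energy, above the minimum at the reactant end of the path, beside a barrier of 12.3 kcal/mol at ωB97M-V/def2-TZVP//B3LYP-D3(BJ)/def2-SVP in the gas phase, in electronic energy, above the minimum at the reactant end of the path.

Is that transition state early or late, and by what measure? Early or late is judged here by the bond orders: on average the two forming and breaking bonds have come 41% of their way at the transition state (early under 40%, late over 60%), which makes it central; the place on the way, in per cent of the stretch, is a second measure.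

Back to H1, between C1 and C8: 65% of the way along the stretch of the path in which the bonds change, the electronic energy at B3LYP-D3(BJ)/def2-SVP in the gas phase lies 9.0 kcal/mol above the minimum at the reactant end of the path; H1-C8 measures 1.47 Å (bond order 0.37), H1-C1 measures 1.29 Å (0.55). At 65% of that stretch the path is not yet at its end: the energy there lies 30.4 kcal/mol above the minimum at the product end of the path. The calculation gives a reaction energy of -21.4 kcal/mol at B3LYP-D3(BJ)/def2-SVP in the gas phase, in electronic energy, between the minima at the two ends of the path.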